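The one bond to make in `O=[C:4]=[CH:7]/[CH:3]=[CH:6]\[CH:8]=[CH2:9]>>O=[C:4]1[CH2:9][CH:8]=[CH:6][CH:3]=[CH:7]1` is C4-C9, and the list of bonds to break stays empty. The step drawn here, read from left to right, is a six-electron ring closure of a dienylketene to a cyclohexa-2,4-dienone.

Start with the reactant, an open chain of six carbons running C4, C7, C3, C6, C8, C9. C4 is the ketene's central carbon: it carries the oxygen through a double bond, has a second double bond to C7, and bears no hydrogen. C7 bears one hydrogen and connects to C3 through a bond drawn single. C3-C6 is drawn as a cis double bond, with C7 and C8 on the same side of it. C6-C8 is drawn single. C8-C9 is drawn double, and C9 is a methylene end with two hydrogens. C3, C6 and C8 bear one hydrogen each. Nothing else sits on the chain: hydrogens only, and the oxygen is the one heteroatom.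

Now the changes, worth keeping straight. C4-C9 closes the chain, joining its two ends. C4-C7, C3-C6 and C8-C9 each drop to a single bond. C7-C3 and C6-C8 each rise to a double bond. Every hydrogen stays on its carbon.

The product `O=[C:4]1[CH:7]=[CH:3][CH:6]=[CH:8][CH2:9]1` is new in its six-membered all-carbon ring, closed by C4-C9. C4 is now a ring ketone carbon, bonded to the oxygen, C7 and C9. C9 is now a ring methylene between C4 and C8.

The geometries come from B3LYP-D3(BJ)/def2-SVP; the barriers, electronic energies in the gas phase, count from the reactant at its lowest located minimum. 11.3 kcal/mol at B3LYP-D3(BJ)/def2-SVP, 12.6 kcal/mol at B3LYP-D3(BJ)/def2-TZVP: this step's barrier moves by +1.3 kcal/mol between the two. Its class, 66 steps computed alike, has a median of +1.3 kcal/mol for that change, with eight of ten from +0.9 kcal/mol to +1.7 kcal/mol: this step lies inside that span. For a next step of this class computed alike: add the class's median to the barrier at B3LYP-D3(BJ)/def2-SVP and allow for 0.4 kcal/mol: in eight of ten or more of these steps the sum lay that near the barrier at B3LYP-D3(BJ)/def2-TZVP. For this step the sum is 12.6 kcal/mol and the barrier at B3LYP-D3(BJ)/def2-TZVP 12.6 kcal/mol: 0.0 kcal/mol apart, within the allowance; taken as it is, the barrier at B3LYP-D3(BJ)/def2-SVP misses that at B3LYP-D3(BJ)/def2-TZVP by 1.3 kcal/mol; this step is itself among the 66 steps counted.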